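Let us take our time and put the two molecules on the board: `Fc1ccc([N:2]=[N+:3]=[N-:5])cc1` and `CO[CH:4]=[CH2:8]`. The three nitrogens make a chain. N2 carries the fluorophenyl ring, N3 stands in the middle, and N5 is the bare terminal atom. On the other molecule, C4 carries the methoxy group and C8 is a methylene end.

Each end of the nitrogen chain has to bond to one of these carbons. On either pairing, a ring closes, C4-C8 drops to a single bond, and N2-N3 drops to a single bond. We have two ways to make the pairing. We can join the substituted carbon to the substituted nitrogen, as in `Fc1ccc([N:2]=[N+:3]=[N-:5])cc1.CO[CH:4]=[CH2:8]>>CO[C@@H:4]1[N:2](c2ccc(F)cc2)[N:3]=[N:5][CH2:8]1`. Here N2-C4 and N5-C8 form. Or we can join the substituted carbon to the terminal nitrogen, as in `Fc1ccc([N:2]=[N+:3]=[N-:5])cc1.CO[CH:4]=[CH2:8]>>CO[C@@H:4]1[N:5]=[N:3][N:2](c2ccc(F)cc2)[CH2:8]1`. Here N2-C8 and N5-C4 form.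

Now we read the two products. In `CO[C@H:4]1[CH2:8][N:5]=[N:3][N:2]1c1ccc(F)cc1` the ring has five atoms and runs C4, N2, N3, N5, C8, and the fluorophenyl nitrogen is bonded to the carbon with the methoxy group. In `CO[C@H:4]1[CH2:8][N:2](c2ccc(F)cc2)[N:3]=[N:5]1` the ring also has five atoms, but it runs C4, N5, N3, N2, C8, and the fluorophenyl nitrogen is bonded to the methylene carbon.

Two questions stand open. Which pairing has the smaller barrier, and by how much? And at each saddle point, have the two new bonds reached the same stage?

We begin with the substituted carbon at substituted nitrogen path. Its reacting atoms form a ring of five atoms at the transition state, and the optimised structure has 2.26 Å for N2-C4 and 2.05 Å for N5-C8 at the transition state of the substituted carbon at substituted nitrogen path. How far have these bonds come? By bond order is meant the Wiberg bond order in the IAO basis, at B3LYP-D3(BJ)/def2-SVP. The two forming bonds have made 34% of their change in bond order on average at the transition state of the substituted carbon at substituted nitrogen path.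

Now we turn to the substituted carbon at terminal nitrogen path, where the reacting atoms again form a ring of five atoms at the transition state. Here the calculation finds 2.12 Å for N2-C8 and 2.16 Å for N5-C4 at the transition state of the substituted carbon at terminal nitrogen path, and the two forming bonds have made 36% of their change in bond order on average.

Next come the heights of the two saddle points. The level is ωB97M-V/def2-TZVP//B3LYP-D3(BJ)/def2-SVP in the gas phase, the energies are given in electronic energy and a barrier is counted from the separated molecules, unless something else is named. In the calculation, going from the substituted carbon at terminal nitrogen path to the substituted carbon at substituted nitrogen path lowers the barrier in electronic energy above the separated molecules at ωB97M-V/def2-TZVP//B3LYP-D3(BJ)/def2-SVP in the gas phase by 4.0 kcal/mol, from 23.8 kcal/mol to 19.8 kcal/mol. For the verdict, the substituted carbon at substituted nitrogen path is favoured over the substituted carbon at terminal nitrogen path, of the paths computed.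

What sets the two saddle points apart? We can begin with the overall progress of the new bonds: the mean share of their change in bond order that the two forming bonds have made at the transition state of the substituted carbon at terminal nitrogen path, 36%, and that at the transition state of the substituted carbon at substituted nitrogen path, 34%, are about the same. Where do the saddle points stand along their paths? The transition state is early in both paths. And what of the balance between the two new bonds? The synchronicity at the transition state of the substituted carbon at substituted nitrogen path, 0.75, is smaller than that at the transition state of the substituted carbon at terminal nitrogen path, 0.99. Which bond has come further on the path with the smaller synchronicity? At the transition state of the substituted carbon at substituted nitrogen path, N5-C8 is further along than N2-C4.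

What about the two rings themselves? The reaction energy in electronic energy between the separate, relaxed molecules of the two sides at ωB97M-V/def2-TZVP//B3LYP-D3(BJ)/def2-SVP in the gas phase on the substituted carbon at substituted nitrogen path, -31.6 kcal/mol, is lower than that on the substituted carbon at terminal nitrogen path, -28.9 kcal/mol. Before we wipe the board, we return to the barriers, where the barrier in electronic energy above the separated molecules at B3LYP-D3(BJ)/def2-SVP in the gas phase on the substituted carbon at substituted nitrogen path, 12.8 kcal/mol, is lower than that on the substituted carbon at terminal nitrogen path, 17.5 kcal/mol.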